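The diene `Cl/[CH:9]=[CH:7]\[CH:6]=[CH2:8]` carries a chlorine atom on one terminus, C9, while the other terminus, C8, is an unsubstituted methylene end. The alkyne `N#C[C:3]#[CH:2]` carries a cyano group on C3, and C2 bears only a hydrogen atom. Both partners are unsymmetrical, and the alkyne can meet the diene in two orientations. In the ortho path the bonds C8-C2 and C9-C3 form, which places the chlorine-bearing carbon next to the cyano-bearing carbon in the product `N#C[C:3]1=[CH:2][CH2:8][CH:6]=[CH:7][C@@H:9]1Cl`. In the meta path the pairing is crossed: C8-C3 and C9-C2 form, and the product is `N#C[C:3]1=[CH:2][C@@H:9](Cl)[CH:7]=[CH:6][CH2:8]1`. In either orientation C6-C7 rises to a double bond, C8-C6 and C7-C9 each drop to a single bond, and the triple bond between C2 and C3 is drawn as a double bond in the product. The reacting atoms form a ring of six atoms at each transition state.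

From the structures alone, the forecaster reasoned that the cyano group would make the alkyne the partner with the empty orbital and the diene the partner with the filled one. It reasoned that the lone pairs of chlorine should enlarge the filled-orbital coefficient at C8. The cyano group was thought to push the empty orbital of the alkyne toward C2. The best overlap would then come from joining C8 to C2, and that pairing should belong to the ortho orientation. The forecaster judged that the linear alkyne would keep the cyano group away from the chlorine atom in both orientations. The forecaster expected that the ortho path would have the lower barrier.

For the energies that follow, the level is ωB97M-V/def2-TZVP//B3LYP-D3(BJ)/def2-SVP in the gas phase and the energies are given in electronic energy, unless something else is named; a barrier is counted from the separated molecules. On the two barriers, the blind forecast that the ortho path would have the lower barrier does not hold: the barrier in electronic energy above the separated molecules at ωB97M-V/def2-TZVP//B3LYP-D3(BJ)/def2-SVP in the gas phase on the meta path, 26.3 kcal/mol, and that on the ortho path, 26.0 kcal/mol, are about the same. Set side by side, the barrier in electronic energy above the separated molecules at ωB97M-V/def2-TZVP//B3LYP-D3(BJ)/def2-SVP in the gas phase of the ortho path and that of the meta path lie 0.3 kcal/mol apart, which counts as about the same, and the ortho path and the meta path lie too close to name a winner. The geometries were optimised with a different functional, and there the barrier in electronic energy above the separated molecules at B3LYP-D3(BJ)/def2-SVP in the gas phase on the ortho path, 18.7 kcal/mol, is lower than that on the meta path, 19.9 kcal/mol. On the product side, the reaction energy in electronic energy between the separate, relaxed molecules of the two sides at ωB97M-V/def2-TZVP//B3LYP-D3(BJ)/def2-SVP in the gas phase on the meta path, -66.9 kcal/mol, and that on the ortho path, -66.4 kcal/mol, are about the same.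

What sets the two saddle points apart is sought in their geometry. In the ortho orientation, C8-C2 at the ortho transition state, 2.05 Å, is shorter than C9-C3, 2.58 Å. In the meta orientation, C8-C3 at the meta transition state, 2.48 Å, is longer than C9-C2, 2.15 Å. How far the new bonds have come is a question of bond order; bond orders are Wiberg bond orders in the IAO basis, at B3LYP-D3(BJ)/def2-SVP. For the ortho saddle point the calculation finds that C8-C2 is further along than C9-C3 at the ortho transition state. Averaged over the pair of new bonds, the mean share of their change in bond order that the two forming bonds have made at the meta transition state, 29%, and that at the ortho transition state, 30%, are about the same. As for the place of the saddle points along the way, the transition state is early in both paths. The evenness with which all six bonds change is the remaining point of contrast: the synchronicity at the ortho transition state, 0.64, is smaller than that at the meta transition state, 0.76.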